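Notes to self on this cycloaddition, starting from the drawings. The first partner is `C/[N+:3]([CH2-:4])=[CH:7]/C#N`. Its nitrogen N3 carries a formal positive charge and a methyl group. On one side of N3 sits C4, a methylene end with the formal negative charge. On the other side sits C7, drawn with a double bond to N3, bearing one hydrogen and the cyano group. The second partner is `C[C:5]#[CH:6]`, an alkyne. C5 carries the methyl group, C6 carries only a hydrogen. The product is `C[N:3]1[CH2:4][CH:6]=[C:5](C)[C@@H:7]1C#N`, a five-membered ring.

Reading the ring atom by atom: N3 is joined to C4, C4 to C6, C6 to C5, C5 to C7, and C7 back to N3. So the cyano-bearing carbon ends up next to the methyl-bearing carbon, and the two unsubstituted ends meet each other. C7-C5 forms and C4-C6 forms. The triple bond C5-C6 drops to a double bond, and the double bond N3-C7 drops to a single bond. The formal charges on N3 and C4 are gone in the product, and C7 becomes a stereocentre with four different neighbours.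

Questions to carry along the path. Does the ring close in a single pass, or is there a stop on the way? Where along the bond changes does the transition state lie? How long are the two new bonds there, and how high is the energy? What is still left to do near the product end?

Conventions, so that I do not mix things up when I reread this: bond orders are Wiberg bond orders in the IAO basis. For the energies, unless something else is named, an energy here is an electronic energy at B3LYP-D3(BJ)/def2-SVP in the gas phase, and a barrier is counted from the complex of the two partners.

On the overall shape, the path runs in one stage. As for the top of the profile, the transition state comes at 28% of the stretch of the path in which the bonds change, and judged by how far the bond changes have come, the transition state is early.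

What to look at in the molecule at that place: the two carbon-carbon distances between the partners, one at the substituted ends and one at the unsubstituted ends, each with its bond order. In the calculation, 28% into the stretch of the path in which the bonds change, the electronic energy at B3LYP-D3(BJ)/def2-SVP in the gas phase stands at 8.1 kcal/mol above the complex of the two partners; C7-C5 is 2.59 Å long (bond order 0.19), C4-C6 is 2.28 Å long (0.29).

The climb itself comes out as an 8.1 kcal/mol barrier in electronic energy above the complex of the two partners at B3LYP-D3(BJ)/def2-SVP in the gas phase. A single-point energy on the same geometries yields a 9.5 kcal/mol barrier in electronic energy above the complex of the two partners at ωB97M-V/def2-TZVP//B3LYP-D3(BJ)/def2-SVP in the gas phase.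

A marker for each new bond on its own, worth keeping beside the position of the top: C4-C6 is half changed at 42% of the stretch of the path in which the bonds change, and C7-C5 is half changed at 55% of that stretch.

Next thing to check is the product end of the stretch. The items to look at there are again the two ring-closing distances with their bond orders, and the energy relative to the same zero as above. Close to the end of the path, 98% into the stretch of the path in which the bonds change, the electronic energy at B3LYP-D3(BJ)/def2-SVP in the gas phase stands at 55.3 kcal/mol below the complex of the two partners; C7-C5 is 1.66 Å long (bond order 0.89), C4-C6 is 1.54 Å long (0.99).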